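`CC(=O)[C:8]#[N+:2][S-:4].CC[C:7]#[C:9]C(=O)OC`

Two bonds have to be made here, C8-C9 and S4-C7, while C8-N2 drops to a double bond and C9-C7 drops to a double bond, all in the same step, and nothing has to be broken outright. The whole change is written `CC(=O)[C:8]#[N+:2][S-:4].CC[C:7]#[C:9]C(=O)OC>>CC[c:7]1[s:4][n:2][c:8](C(C)=O)[c:9]1C(=O)OC`.

One partner is `CC(=O)[C:8]#[N+:2][S-:4]`. Its working end is a chain of three atoms: C8 carries a triple bond to N2, and N2 carries a single bond to S4. As drawn, N2 has a formal positive charge and S4 a formal negative charge, so the molecule is neutral overall. S4 is a terminal atom and bears nothing else. C8 bears an acetyl group, attached through its ketone carbon, so a carbonyl stands directly next to the carbon of the triple bond.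

The other partner is `CC[C:7]#[C:9]C(=O)OC`, an internal alkyne. C7 and C9 are its two triple-bonded carbons, and neither bears a hydrogen. C9 carries the methyl ester group, attached through the ester's carbonyl carbon. C7 carries an ethyl group, attached through its methylene carbon.

The product `CC[c:7]1[s:4][n:2][c:8](C(C)=O)[c:9]1C(=O)OC` is an isothiazole, a ring of five atoms, and every heavy atom of both partners stays in it. Going round the ring from sulfur, S4 is bonded to N2, N2 to C8, C8 to C9, C9 to C7, and C7 back to S4. Each group stays on the carbon that carried it in the starting materials. The acetyl group sits on C8, beside N2. The methyl ester group sits on C9, in the middle of the three substituted ring carbons. The ethyl group sits on C7, beside S4. No ring atom carries a hydrogen.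

This reaction's class has a card, which rests on 39 reactions of our own computing; each is, as drawn, a 1,3-dipolar cycloaddition of a nitrile sulfide to an alkyne, and has a path that joins its two ends; all of them pair a nitrile sulfide with an internal alkyne, and vary in the group on the nitrile sulfide's carbon and in the group on the beta carbon of the alkynoate. Energies are electronic energies at ωB97M-V/def2-TZVP//B3LYP-D3(BJ)/def2-SVP in the gas phase; a barrier counts from the separated molecules. On the card the middle eight tenths of the barriers run from 2.6 kcal/mol to 9.3 kcal/mol, around a median of 5.6 kcal/mol. As an estimate for a member left out, the median of the others has a mean absolute error of 2.5 kcal/mol; for 44% of the members it lies within two kcal/mol. The card's estimate for this reaction, made without it, comes to 5.9 kcal/mol. Computed for this reaction itself, the barrier is 5.2 kcal/mol. This barrier lies inside the span in which eight of ten of the card's barriers lie. The estimate missed by 0.7 kcal/mol, too high; that is smaller than the card's mean error of 2.5 kcal/mol. At the saddle point, for C8-C9 eight of ten of the card's reactions have 2.30 Å to 2.51 Å, the card estimates 2.42 Å, and the calculation gives 2.28 Å; for S4-C7 eight of ten of the card's reactions have 2.61 Å to 2.88 Å, the card estimates 2.70 Å, and the calculation gives 2.76 Å. As judged by how far its bonds have changed, the saddle point is early.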